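You have the reaction in front of you: `N#C[C:8]#[C:1]C#N.C[S:7][OH:2]>>C[S@@:7](/[C:1](C#N)=[CH:8]/C#N)=[O:2]`. What sits at the reacting atoms? C1 and C8 are the two carbons of a triple bond, and each of them carries a cyano group. That is the whole of the alkyne, `N#C[C:8]#[C:1]C#N`. Its partner, `C[S:7][OH:2]`, is a sulfenic acid: S7 carries a methyl group and O2, and O2 carries H2. The step drawn here, read from left to right, is a syn addition of a sulfenic acid to an alkyne over five centres, giving the vinyl sulfoxide. And what do you find on the right? The product, `C[S@:7](=[O:2])/[C:1](C#N)=[CH:8]/C#N`, is a single molecule, in which S7 is drawn as a stereocentre. Which bonds are new? C1-S7 forms, and C8-H2 forms. C1 now holds S7 beside its cyano group, and C8 holds the former H2 beside its own. Which bond is gone? O2-H2 breaks. S7-O2 rises to a double bond, and C8-C1 drops to a double bond. The geometries come from B3LYP-D3(BJ)/def2-SVP and stay the same at both levels; the comparison is of electronic energies in the gas phase; by reaction energy is meant the difference between the separate, relaxed molecules of the two sides. This step's reaction energy is -25.3 kcal/mol at B3LYP-D3(BJ)/def2-SVP and -32.8 kcal/mol at B3LYP-D3(BJ)/def2-TZVP, a shift of -7.5 kcal/mol. Among the 339 steps counted for this class, shifts run from -6.6 kcal/mol to -4.5 kcal/mol in eight cases of ten, with a median of -6.0 kcal/mol; this step is among those counted and lies under that span. For a further step in this class, take 6.0 kcal/mol off the value at B3LYP-D3(BJ)/def2-SVP, and the result estimates that step's reaction energy at B3LYP-D3(BJ)/def2-TZVP, give or take 1.5 kcal/mol, as far as that span reaches from the median; the margin is on the shift between the two levels alone, not on how accurate either level is. Applied to this step, the rule turns -25.3 kcal/mol into -31.3 kcal/mol (less 6.0 kcal/mol); at B3LYP-D3(BJ)/def2-TZVP the calculation gives -32.8 kcal/mol; the two values lie 1.5 kcal/mol apart, inside the margin; taken over unchanged, the value at B3LYP-D3(BJ)/def2-SVP would lie 7.5 kcal/mol from the one at B3LYP-D3(BJ)/def2-TZVP; a step beyond the span's end nearer the median can still lie inside the margin, which is the span's longer side.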